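`CO[CH2:1][C@H:6](C)[O:5][C:2](SC)=[S:3]`

What happens to the barrier of this elimination when the methoxymethyl group on C6 is swapped for isobutyl?

Let us start with what the structures show as drawn. The methoxymethyl member is `CO[CH2:1][C@H:6](C)[O:5][C:2](SC)=[S:3]` and the isobutyl member is `CS[C:2](=[S:3])[O:5][C@@H:6](C)[CH2:1]C(C)C`. In each one, C6 carries a methyl group and the oxygen O5. O5 leads on to C2, the carbon that bears the thione sulfur S3 and a methylthio group. The neighbour of C6 is C1, which holds the hydrogen H1. The varied group meets the reacting atoms right at C1: one member has a methoxy group there, the other an isopropyl group. So the change sits on an atom that loses a bond, the one to H1.

Written out for the methoxymethyl member, the reaction is `CO[CH2:1][C@H:6](C)[O:5][C:2](SC)=[S:3]>>CO/[CH:1]=[CH:6]/C.CS[C:2](=[O:5])[SH:3]`. H1-S3 forms while H1-C1 and C6-O5 break. C1-C6 and O5-C2 each rise to a double bond, and C2-S3 drops to a single bond. At the transition state the reacting atoms form a ring of six atoms.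

The forecaster reasoned that the methoxy group would withdraw electrons at C1 and would loosen H1-C1 toward S3. The forecaster expected the oxygen lone pair to begin conjugating with the forming C1-C6 double bond. The forecaster thought that the isopropyl group would offer no special stabilization of the forming alkene. The forecaster concluded that the methoxymethyl member would have the lower barrier and that the gap between the members would be clear.

The level is ωB97M-V/def2-TZVP//B3LYP-D3(BJ)/def2-SVP in the gas phase and the energies are given in electronic energy, unless something else is named; a barrier is counted from the reactant at its lowest located minimum. The blind forecast that the methoxymethyl member would have the lower barrier does not hold: the barrier in electronic energy above the reactant at its lowest located minimum at ωB97M-V/def2-TZVP//B3LYP-D3(BJ)/def2-SVP in the gas phase for the methoxymethyl member, 41.5 kcal/mol, is higher than that for the isobutyl member, 40.2 kcal/mol. As to the size of the gap, the blind forecast of 2.0 kcal/mol for the gap by which the methoxymethyl member would lie below the other, both barriers taken in electronic energy above the reactant at its lowest located minimum at ωB97M-V/def2-TZVP//B3LYP-D3(BJ)/def2-SVP in the gas phase, came out 3.3 kcal/mol too large.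

To answer your question directly, the barrier in electronic energy above the reactant at its lowest located minimum at ωB97M-V/def2-TZVP//B3LYP-D3(BJ)/def2-SVP in the gas phase of the isobutyl member lies 1.3 kcal/mol below that of the methoxymethyl member. For comparison, the barrier in electronic energy above the reactant at its lowest located minimum at B3LYP-D3(BJ)/def2-SVP in the gas phase for the methoxymethyl member, 35.4 kcal/mol, is higher than that for the isobutyl member, 34.2 kcal/mol.

Now let us look inside the two transition states. Bond orders are Wiberg bond orders in the IAO basis and charges are IAO charges, at B3LYP-D3(BJ)/def2-SVP. The transition state is central in both members. Begin with H1-C1, the bond on the carbon that carries the group, then go on to C6-O5 and H1-S3. The two members are about the same in the share of its change in bond order that H1-S3 has made, the share of its change in bond order that H1-C1 has made, the share of its change in bond order that C6-O5 has made, the charge on H1, the charge on O5 and the charge on S3, all at the transition state.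

How do the bonds stand within each member? At the transition state of the methoxymethyl member, H1-C1 is less advanced than C6-O5, and C6-O5 is further along than H1-S3 at the transition state of the methoxymethyl member. C6-O5 is further along than H1-C1 at the transition state of the isobutyl member, and at the transition state of the isobutyl member, C6-O5 is further along than H1-S3.

As for where each step ends, the reaction energy in electronic energy between the separate, relaxed molecules of the two sides at ωB97M-V/def2-TZVP//B3LYP-D3(BJ)/def2-SVP in the gas phase for the methoxymethyl member, 9.6 kcal/mol, is lower than that for the isobutyl member, 14.3 kcal/mol.

Now for the two carbons of the new double bond. C6 shows a charge of 0.08 e on C6 at the transition state of the methoxymethyl member beside a charge of 0.10 e on C6 at the transition state of the isobutyl member. Then comes the atom that carries the changed group: the charge on C1 at the transition state of the isobutyl member, -0.25 e, is more negative than that at the transition state of the methoxymethyl member, -0.04 e.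

Does the charge on C1 at the transition state go along with the barrier here?

In this pair the lower barrier in electronic energy above the reactant at its lowest located minimum at ωB97M-V/def2-TZVP//B3LYP-D3(BJ)/def2-SVP in the gas phase goes with the more negative charge on C1 at the transition state.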